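The bonds to break in `COC(=O)[C:8]1=[CH:6][C@H:9]2[C@@](C)([N+](=O)[O-])C[C@@H:5]1[O:1][C:2]2=O>>COC(=O)[C:8]1=[CH:5]C[C@](C)([N+](=O)[O-])[CH:9]=[CH:6]1.O=[C:2]=[O:1]` are C9-C2 and C5-O1, and the bonds to make are double bonds between atoms already joined. As drawn, from left to right, this step is a retro-Diels-Alder loss of carbon dioxide from the bicyclic adduct of a 2-pyrone and an alkene.

The reactant is built on a six-membered carbocycle: C8, C6, C9, a quaternary carbon, a methylene carbon and C5, in that order round the ring. C8 and C6 share the one ring double bond, and C8 carries the methyl ester. C5 and C9 are the bridgeheads, each with one hydrogen. A lactone bridge of O1 and the carbonyl carbon C2 spans them: O1 is bonded to C5 and C2 is bonded to C9. The quaternary carbon is the ring neighbour of C9 and bears a methyl group and a nitro group. The methylene carbon is the ring neighbour of C5.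

With C9-C2 and C5-O1 broken, the bridge leaves as carbon dioxide, in which O1-C2 rises to a double bond. The carbocycle now holds a conjugated diene: C9-C6 rises to a double bond, C8-C5 rises to a double bond, and C6-C8 drops to a single bond. C5 and C9 are now alkene carbons, each bearing one hydrogen, and the ester stands on the diene at C8.

The geometries come from B3LYP-D3(BJ)/def2-SVP; the barriers, electronic energies in the gas phase, count from the reactant at its lowest located minimum. From B3LYP-D3(BJ)/def2-SVP to B3LYP-D3(BJ)/def2-TZVP this step's barrier goes from 31.3 kcal/mol to 29.0 kcal/mol: by -2.3 kcal/mol. Eight of ten of the 244 steps of its class computed alike show a move between -3.0 kcal/mol and -1.9 kcal/mol, with a median of -2.4 kcal/mol: this step lies inside that span. For a next step computed alike expect the barrier at B3LYP-D3(BJ)/def2-TZVP within 0.6 kcal/mol of its barrier at B3LYP-D3(BJ)/def2-SVP plus the class's median: in the class itself that held for eight of ten or more of the steps. This step's own barriers, 31.3 kcal/mol at B3LYP-D3(BJ)/def2-SVP and 29.0 kcal/mol at B3LYP-D3(BJ)/def2-TZVP, differ by 2.3 kcal/mol; once the median is added the distance is 0.1 kcal/mol (the sum: 28.9 kcal/mol): within the allowance. This step is itself among the 244 steps counted. B3LYP-D3(BJ)/def2-TZVP puts this step's barrier too low: on the same geometries ωB97M-V/def2-TZVP gives 38.2 kcal/mol.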